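`C[Si:4](C)(C)[O:5]/[CH:8]=[CH:7]\[CH:1]=[N:2]\C(F)F`

Bonds to make and break: N2-Si4 has to form and O5-Si4 has to break, in `C[Si:4](C)(C)[O:5]/[CH:8]=[CH:7]\[CH:1]=[N:2]\C(F)F>>C[Si:4](C)(C)[N:2](C(F)F)/[CH:1]=[CH:7]\[CH:8]=[O:5]`. The step drawn here, read from left to right, is a 1,5-shift of a silyl group from oxygen to nitrogen. Reactant, as drawn: an open chain that runs from O5 through C8, C7 and C1 to N2, with double bonds at C7-C8 and N2-C1 and a single bond at C1-C7. Si4 is the silicon of a trimethylsilyl group, bonded to O5 and carrying three methyl groups. N2 is an imine nitrogen, and its other substituent is a difluoromethyl group. C8, C7 and C1 each bear one hydrogen. Across C7-C8, O5 and C1 stand cis; across N2-C1, C7 and the difluoromethyl carbon stand trans. Along the chain, C1-C7 rises to a double bond, C8-O5 rises to a double bond, N2-C1 drops to a single bond and C7-C8 drops to a single bond. In the product, C8 is an aldehyde carbon with O5 as its carbonyl oxygen, and N2 is an enamine nitrogen bearing Si4, the difluoromethyl carbon and C1, with N2 and C8 cis on the new C1-C7 double bond. Geometries from B3LYP-D3(BJ)/def2-SVP; on them electronic energies in the gas phase, barriers from the reactant at its lowest located minimum. This step's barrier reads 12.7 kcal/mol at B3LYP-D3(BJ)/def2-SVP and 13.8 kcal/mol at B3LYP-D3(BJ)/def2-TZVP, a move by +1.1 kcal/mol. Eight of ten of the 64 steps of its class computed alike show a move between +0.7 kcal/mol and +3.0 kcal/mol, with a median of +1.1 kcal/mol: this step lies inside that span. The class moves by +1.1 kcal/mol in the median, by less than its allowance; on a single step the median may help or not; for a next step computed alike expect the barrier at B3LYP-D3(BJ)/def2-TZVP within 1.9 kcal/mol of its barrier at B3LYP-D3(BJ)/def2-SVP plus the class's median: of the steps counted, eight of ten or more bear that out. If nothing is added, this step's barrier at B3LYP-D3(BJ)/def2-SVP is 1.1 kcal/mol off the one at B3LYP-D3(BJ)/def2-TZVP; once the median is added the distance is 0.0 kcal/mol (the sum: 13.8 kcal/mol): within the allowance. The 64 steps counted include this step.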